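`C[C:1](C)=[C:3]=O.Cl[C:8]#[CH:4]>>C[C:1]1(C)[C:3](=O)[C:8](Cl)=[CH:4]1`

`C[C:1](C)=[C:3]=O.c1csc([C:8]#[CH:4])c1>>C[C:1]1(C)[C:3](=O)[C:8](c2cccs2)=[CH:4]1`

Taken from left to right as drawn, the one reaction is a [2+2] cycloaddition of a ketene with an alkyne to a cyclobutenone and so is the other.

The chloro member and the 2-thienyl member start from the same ketene: two methyl groups on C1, C1 double-bonded to C3, and the oxygen on C3. Beside it on the left-hand side stands an alkyne, with C8 triple-bonded to C4 and a hydrogen on C4. So each reaction has two separate molecules on the left. On the right each has one molecule, a cyclobutenone, with a four-membered carbon ring. Two bonds form, the same pair in both members: C1-C4 and C3-C8. These two new bonds close the ring. No bond is gone outright on the right-hand side. C1-C3 drops to a single bond, and C8-C4 drops to a double bond. The one group that is changed stands on C8: a chlorine atom in the chloro member, a 2-thienyl group joined through one of its ring carbons in the 2-thienyl member. On the left-hand side this group sits directly on an alkyne carbon whose bonds change. On the right-hand side it sits on that same atom, C8, now a ring carbon bonded to C3 and C4.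

Gas phase and electronic energy are common to the four reaction energies; either member's reaction energy is a difference between the separate, relaxed molecules of the two sides: right-hand side less left-hand side; at neither level is a structure relaxed again: reactants and products stand as optimised at B3LYP-D3(BJ)/def2-SVP; two reaction energies within 1.0 kcal/mol of each other are too close to call; otherwise the more negative one is named as the lower.

The chloro member has a reaction energy of -52.1 kcal/mol at B3LYP-D3(BJ)/def2-SVP, the 2-thienyl member one of -47.6 kcal/mol; the two differ by 4.5 kcal/mol, with the chloro member the lower.

At ωB97M-V/def2-TZVP, -50.6 kcal/mol is computed as the reaction energy of the chloro member, -45.5 kcal/mol as that of the 2-thienyl member, so that the chloro member lies 5.1 kcal/mol lower.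

The difference, the 2-thienyl member's reaction energy less the chloro member's, is itself a reaction energy: that of a formal exchange, the 2-thienyl member's reaction run forwards and the chloro member's run backwards.

From B3LYP-D3(BJ)/def2-SVP to ωB97M-V/def2-TZVP, +1.5 kcal/mol is the shift of the chloro member's reaction energy and +2.1 kcal/mol that of the 2-thienyl member's; with its sign, the difference is +4.5 kcal/mol before and +5.1 kcal/mol after the change, 0.6 kcal/mol apart.

For 63 pairs from 55 reactions of the class, 0.8 kcal/mol is the median size of a difference's change, 2.0 kcal/mol that of a reaction energy's shift; in eight pairs out of ten the change is 2.1 kcal/mol or less; a lower member can be named at B3LYP-D3(BJ)/def2-SVP in 57 pairs: at ωB97M-V/def2-TZVP the same member is lower in 52, the other in none, and the call is too close in 5; this pair is part of that count.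

On a further pair from this class, take the difference at ωB97M-V/def2-TZVP to be its value at B3LYP-D3(BJ)/def2-SVP: within 2.1 kcal/mol of that value eight times out of ten; the ranking is kept in 52 of 57 ranked pairs; for a single reaction energy the median shift is 2.0 kcal/mol, two times the difference's 0.8 kcal/mol or more; whether either level is right in itself, these counts do not say.

Held against that rule, this pair's difference changes by 0.6 kcal/mol, within the rule's 2.1 kcal/mol; and the chloro member keeps the lower reaction energy from B3LYP-D3(BJ)/def2-SVP to ωB97M-V/def2-TZVP.

How often such an estimate holds was counted on some computed cases of the class; for further cases it may hold less often.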